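Bonds to make and break in `CC(=O)[N-:9][N+:6](C)=[CH2:2].CCC[CH:3]=[CH2:4]>>CCC[C@H:3]1[N:9](C(C)=O)[N:6](C)[CH2:2][CH2:4]1`: C2-C4 forms, N9-C3 forms, C2-N6 drops to a single bond, C4-C3 drops to a single bond. As drawn, from left to right, this step is a 1,3-dipolar cycloaddition of an azomethine imine to an alkene. Left-hand partner first, the azomethine imine: a chain of C2, N6 and N9, with N6 in the middle. C2 is a methylene end, double-bonded to N6. N6 bears a methyl group and the formal positive charge. N9 bears the formal negative charge and an acetyl group. The other partner is a terminal alkene: C4 is its methylene end, and C3 bears a propyl chain. The product is one neutral molecule with a saturated five-membered ring made of C3, N9, N6, C2 and C4. Both formal charges are gone: N9 ends up an amide nitrogen, N6 an amine nitrogen. Note the connectivity: the new carbon-carbon bond links the two methylene ends, and the new carbon-nitrogen bond links the acetyl-bearing nitrogen to the propyl-bearing carbon. C3 is a stereocentre in the product, drawn with one defined configuration. A reaction energy is the difference between the separate, relaxed molecules of the two sides; one set of geometries, optimised at B3LYP-D3(BJ)/def2-SVP, serves both levels; electronic energies in the gas phase are used throughout. For this step the calculation gives a reaction energy of -49.1 kcal/mol at B3LYP-D3(BJ)/def2-SVP and of -40.9 kcal/mol at B3LYP-D3(BJ)/def2-TZVP: a shift of +8.2 kcal/mol. Within the class, over 238 counted steps, the median shift is +8.8 kcal/mol and eight of ten fall between +8.0 kcal/mol and +10.1 kcal/mol; among those counted, this step lies inside that span. Given a further step of the class, its reaction energy at B3LYP-D3(BJ)/def2-SVP plus 8.8 kcal/mol stands for the one at B3LYP-D3(BJ)/def2-TZVP, usually to within 1.3 kcal/mol (how far that span reaches from its median); it is the shift's spread that the margin measures: how near either level comes to the true value is another matter. On this step: -49.1 kcal/mol plus 8.8 kcal/mol gives -40.3 kcal/mol; the calculation at B3LYP-D3(BJ)/def2-TZVP has -40.9 kcal/mol; the two values lie 0.6 kcal/mol apart, inside the margin.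

How often such an estimate holds was counted on some computed cases of the class; for further cases it may hold less often.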